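`Cl[C:7]([CH:3]=[CH2:1])=[CH2:2].N#C[C:5]#[C:4]C#N`

Which bonds have to be made at C1, C2, C4 and C5, and which have to be broken? The step as drawn is `Cl[C:7]([CH:3]=[CH2:1])=[CH2:2].N#C[C:5]#[C:4]C#N>>N#C[C:5]1=[C:4](C#N)[CH2:2][C:7](Cl)=[CH:3][CH2:1]1`.

The step drawn here, read from left to right, is a Diels-Alder reaction with an alkyne as the dienophile.

What are the two molecules? The diene is a chain of four carbons, C1, C3, C7 and C2, in that order. C1 and C2 are its two methylene ends. C3 bears one hydrogen, and C7 bears a chlorine atom. The alkyne has its triple bond between C4 and C5, and each of these two atoms bears a cyano group.

What has to be made? Two bonds form: C1-C5 and C2-C4. Each one joins a methylene end of the diene to a carbon of the alkyne.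

What has to be broken? No bond breaks in this step; the remaining changes are changes of bond order. C1-C3 drops to a single bond, and C7-C2 drops to a single bond. C3-C7 rises to a double bond. C4-C5, a triple bond in the alkyne, is drawn as a double bond in the product.

What shape do the reacting atoms take at the saddle point? There they form a ring of six atoms.

What is new in the product? It holds a new six-membered carbon ring. C1 and C2 are now ring methylene groups, C7 bears the chlorine atom, C3 bears its one hydrogen, and C4 and C5 each bear a cyano group.

Gas phase, electronic energies, barriers from the separated molecules; the geometries come from B3LYP-D3(BJ)/def2-SVP.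

This step's barrier reads 16.9 kcal/mol at M06-2X/def2-TZVP and 16.9 kcal/mol at ωB97M-V/def2-TZVP, a move by 0.0 kcal/mol.

The class's own record, 78 steps computed alike: a median move of +0.1 kcal/mol, eight of ten from -0.5 kcal/mol to +0.7 kcal/mol: this step lies inside that span.

Between M06-2X/def2-TZVP and ωB97M-V/def2-TZVP the class's median move is small, +0.1 kcal/mol: on a next step of this class computed alike it is the allowance that counts: 0.6 kcal/mol around the barrier at M06-2X/def2-TZVP with the median added, as in eight of ten or more of these steps.

This step's own sum, 17.0 kcal/mol, misses its barrier at ωB97M-V/def2-TZVP by 0.1 kcal/mol: within the allowance; with nothing added the two barriers lie 0.0 kcal/mol apart; this step is itself among the 78 steps counted.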